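`COc1ccc([C:9](/[CH:8]=[CH:2]\[CH3:1])=[O:4])cc1>>COc1ccc(/[C:9](=[CH:8]/[CH:2]=[CH2:1])[OH:4])cc1`

`CCC[C:9](/[CH:8]=[CH:2]\[CH3:1])=[O:4]>>CCC/[C:9](=[CH:8]/[CH:2]=[CH2:1])[OH:4]`

The two reactions drawn here belong to one class: read from left to right, each is a [1,5] sigmatropic shift of hydrogen from a methyl group, cis to the carbonyl group, to the oxygen of an enone or enal, giving a dienol.

The single change between the two structures is the group on C9: the 4-methoxyphenyl member carries a benzene ring there, with a methoxy group on the ring carbon opposite the one bonded to C9, and the propyl member carries a straight chain of three carbons, bonded through its end carbon. Everything else in the drawings is shared. Each starting molecule is a ketone: C9 is double-bonded to O4 and single-bonded to C8, C8 is double-bonded to C2, and C2 carries the methyl carbon C1, which holds H1. In both reactions H1-C1 breaks and H1-O4 forms. Along the chain, C1-C2 rises to a double bond, C2-C8 drops to a single bond, C8-C9 rises to a double bond and C9-O4 drops to a single bond. The varied group sits on C9, an atom that keeps its three neighbours through the reaction and is bonded directly to O4, the atom that takes up H1. Each product has a methylene end at C1 and a hydroxyl group, O4 with the former H1, on C9.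

The geometries come from B3LYP-D3(BJ)/def2-SVP for both levels; either member's barrier starts from the reactant at its lowest located minimum; no lower barrier is named where the two lie within 1.0 kcal/mol; electronic energy and the gas phase apply to every barrier here.

The barriers at B3LYP-D3(BJ)/def2-SVP are 27.6 kcal/mol for the 4-methoxyphenyl member and 29.1 kcal/mol for the propyl member; the 4-methoxyphenyl member's is the lower by 1.5 kcal/mol.

The 4-methoxyphenyl member comes to a barrier of 30.6 kcal/mol at ωB97M-V/def2-TZVP, the propyl member to one of 31.8 kcal/mol: the 4-methoxyphenyl member has the lower barrier, by 1.2 kcal/mol.

The barriers move by +3.0 kcal/mol for the 4-methoxyphenyl member and by +2.7 kcal/mol for the propyl member between B3LYP-D3(BJ)/def2-SVP and ωB97M-V/def2-TZVP; the gap, the propyl member's barrier less the 4-methoxyphenyl member's, goes from +1.5 kcal/mol to +1.2 kcal/mol: a move of 0.3 kcal/mol.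

Taking the counted pairs of the class together, 148 pairs of 120 reactions, by size, the median move is 3.1 kcal/mol for a barrier and 0.3 kcal/mol for a gap, and eight gaps of ten move by 0.7 kcal/mol or less; of the 54 pairs with a called gap at B3LYP-D3(BJ)/def2-SVP the order is the same at ωB97M-V/def2-TZVP for 39, the other way round for none and too close to call for 15; this pair is among those counted.

As for a further pair of this class, what the gap is at B3LYP-D3(BJ)/def2-SVP serves as the estimate at ωB97M-V/def2-TZVP, and eight of ten stay within 0.7 kcal/mol of that; against a gap's 0.3 kcal/mol, a barrier's own median move is 3.1 kcal/mol: twice as much or more; these numbers are on the change of level alone, not on how true either level is.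

For this pair the gap's move is 0.3 kcal/mol: within the 0.7 kcal/mol that covers eight cases of ten; the order of the two holds, with the 4-methoxyphenyl member the lower at B3LYP-D3(BJ)/def2-SVP as at ωB97M-V/def2-TZVP.

How often such an estimate holds was counted on some computed cases of the class; for further cases it may hold less often.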